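What can be read off the drawings before any energy is asked for? The azide `[N-:4]=[N+:1]=[N:5]c1ccccc1Cl` carries an ortho-chlorophenyl ring on N5, while N4 is the free end and N1 sits between them. The other molecule, `C[C:7]1=[CH:2]C1`, is a ring of three carbons whose double bond joins C7, which bears a methyl group, to C2, which bears a hydrogen. In the product `C[C@:7]12C[C@H:2]1[N:4]=[N:1][N:5]2c1ccccc1Cl` N5-C7 forms and N4-C2 forms, and C7-C2 and N1-N5 each drop to a single bond. The reacting atoms close a ring of five at the transition state.

How high should the climb be? The forecaster reasoned that the small ring stores a great deal of energy in its double bond. It reasoned that turning the two trigonal carbons tetrahedral would release a large share of it, so the alkene should react unusually readily. The forecaster thought the methyl group and the chlorinated ring would cost only a small amount. For the reaction energy it reasoned that two pi bonds are traded for two sigma bonds, and that the strain released in the small ring should add a large further gain.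

A barrier needs a convention before it means anything: barriers are counted from the separated molecules; unless something else is named they are given in electronic energy, in the gas phase, at ωB97M-V/def2-TZVP//B3LYP-D3(BJ)/def2-SVP. For this saddle point the calculation gives a 12.7 kcal/mol barrier in electronic energy above the separated molecules at ωB97M-V/def2-TZVP//B3LYP-D3(BJ)/def2-SVP in the gas phase. The blind forecast of 12.0 kcal/mol for the barrier in electronic energy above the separated molecules at ωB97M-V/def2-TZVP//B3LYP-D3(BJ)/def2-SVP in the gas phase came out 0.7 kcal/mol too low, which counts as a hit. Next, the energy of the whole step. The blind forecast of -55.0 kcal/mol for the reaction energy in electronic energy between the separate, relaxed molecules of the two sides at ωB97M-V/def2-TZVP//B3LYP-D3(BJ)/def2-SVP in the gas phase came out 2.5 kcal/mol too high.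

From where else can one count? The two molecules form a complex on the way, and from that zero the same saddle point stands as an 18.7 kcal/mol barrier in electronic energy above the complex of the two partners at ωB97M-V/def2-TZVP//B3LYP-D3(BJ)/def2-SVP in the gas phase. At the level of the geometry itself, counted from the complex of the two partners the barrier in electronic energy at B3LYP-D3(BJ)/def2-SVP in the gas phase is 7.6 kcal/mol higher than counted from the separated molecules. One caution: in a basis of this size each partner borrows the other's basis functions once the two are close, which lowers the complex and the transition state by a few kcal/mol against the separated molecules (basis-set superposition).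

What does the choice of method do when the geometries are left untouched? Side by side, with the saddle point and the minima on both sides kept as optimised at B3LYP-D3(BJ)/def2-SVP, the barrier in electronic energy above the separated molecules in the gas phase comes to 7.9 kcal/mol at B3LYP-D3(BJ)/def2-SVP, 6.4 kcal/mol at B3LYP-D3(BJ)/6-31G(d), 11.6 kcal/mol at M06-2X/6-31G(d), 15.8 kcal/mol at M06-2X/def2-TZVP and 12.7 kcal/mol at ωB97M-V/def2-TZVP. Two of the shifts deserve naming on their own. With the smaller basis, set against B3LYP-D3(BJ)/def2-SVP, M06-2X/6-31G(d)//B3LYP-D3(BJ)/def2-SVP raises the barrier, counted from the separated molecules, by 3.7 kcal/mol, both in electronic energy in the gas phase. With the other basis, set against B3LYP-D3(BJ)/def2-SVP, M06-2X/def2-TZVP//B3LYP-D3(BJ)/def2-SVP raises the barrier, counted from the separated molecules, by 8.0 kcal/mol, both in electronic energy in the gas phase.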